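Start with what sits on the reacting atoms in `[CH:8]#[N+:7][CH2-:6].COCC[C:4]#[CH:3]>>COCC[C:4]1=[CH:3][CH:8]=[N:7][CH2:6]1`. On the left partner, C8 carries one hydrogen and is triple-bonded to N7. N7 bears the formal positive charge and no hydrogen; its other neighbour is C6, a methylene end with the formal negative charge. On the right partner, C3 is the terminal alkyne carbon with its one hydrogen. C4 is the inner alkyne carbon, and it carries the one group other than hydrogen on any reacting atom: a chain of two methylene groups, then an ether oxygen, then a methyl group. The oxygen is therefore two carbons away from C4, and it is bonded to no reacting atom.

The step drawn here, read from left to right, is a 1,3-dipolar cycloaddition of a nitrile ylide to an alkyne.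

Now go through the two sides atom by atom. Two bonds form. C8-C3 is a new bond between the hydrogen-bearing end of the ylide and the terminal alkyne carbon. C6-C4 is a new bond between the methylene end and the chain-bearing carbon. Every pair of atoms joined on the left is still joined on the right, so nothing breaks. C3-C4 is drawn triple on the left and double on the right. The carbon-nitrogen triple bond of the ylide is likewise drawn as a double bond in the product. N7-C6 is drawn single on both sides.

The product holds a five-membered ring with one nitrogen in it. Walking round it: C4, C3, C8, N7, C6, and back to C4. The formal charges are gone, and every atom of the product is drawn neutral. C3 and C8 each still carry their one hydrogen, and C6 is still a methylene group, now between N7 and C4. The chain stays on C4 as it was, with its carbons and its oxygen outside the ring. In the product, the new C8-C3 bond is a single bond between the two ring double bonds.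

The questions for the path: how far have C8-C3 and C6-C4 come at the saddle point, and where does this step stand in its class?

At B3LYP-D3(BJ)/def2-SVP in the gas phase: electronic energies, counted from the complex of the two partners; a bond's progress is the share made of its change in Wiberg bond order between the path's two ends. 11.5 kcal/mol is the barrier, -87.8 kcal/mol the reaction energy. At the saddle point C8-C3 measures 2.44 Å (bond order 0.23) and C6-C4 measures 2.45 Å (bond order 0.21). There the two forming bonds have come 20% of their way on the mean; in its class, 207 steps computed alike, the median is 19% and eight of ten lie between 16% and 20%: this step lies at the upper edge of that span, within a point of its end. Up to a reaction energy of -86.8 kcal/mol, their median, these steps make up the more downhill half, with saddle points at a median of 18%; the other half at 19%: within a point of each other: in this class the two halves do not part; this step is of the more downhill half. Beside two other classes computed alike, from the most downhill on, each with its median reaction energy and the median of how far the bonds have come at its saddle points: this step's class, 207 steps: -86.8 kcal/mol, 19%; an electrocyclic ring opening of a cyclobutene, 210 steps: -9.5 kcal/mol, 45%; a [2+2] cycloreversion of a cyclobutanone to a ketene and an alkene, 35 steps: +22.7 kcal/mol, 52%. Within 3 points of the median of this step's class: there lie eight of ten or more of its steps, and so much a next step of the class has to allow for.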